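`C[CH2:3][C:2](C)(C)[CH:6](O)[C:7](=O)O`

Look at the bonds to be made and broken, C3-C7, C2-C3 and C6-C7, in this reaction: `C[CH2:3][C:2](C)(C)[CH:6](O)[C:7](=O)O>>C[C:2](C)=[CH:6]O.C[CH2:3][C:7](=O)O`. A class means here the same pattern of bonds that form, break or change their order, between the same elements; its members are steps of two public data sets, computed anew.

What do you have on the left? One molecule, `C[CH2:3][C:2](C)(C)[CH:6](O)[C:7](=O)O`, a carboxylic acid with a hydroxyl group on the carbon next to the carboxyl group. Walk along its chain with me. C7 is the carboxyl carbon, with its doubly bonded oxygen and its hydroxyl group. C6, joined to C7, bears one hydrogen and a hydroxyl group. C2, joined to C6, bears two methyl groups and no hydrogen, and its fourth bond goes to C3. And what is C3? A methylene carbon with a methyl group on it, which makes C3 and that methyl carbon an ethyl group on C2.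

Which bond is new? C3-C7 forms. Which ones go? C2-C3 breaks and C6-C7 breaks. You can read this as an exchange: the ethyl group parts from C2, the carboxyl group parts from C6, and the ethyl group ends up on C7. What comes out on the right? Two molecules. One is `C[CH2:3][C:7](=O)O`, propanoic acid, with C3 now bonded to the carboxyl carbon. The other is the enol `C[C:2](C)=[CH:6]O`. C2-C6 rises to a double bond.

What stays untouched? No bond to any hydrogen changes, and the oxygen atoms remain on the carbons that bore them, C6 and C7. At the saddle point, the reacting atoms form a ring of four atoms.

Barriers from the minimum at the reactant end of the path, in electronic energy, in the gas phase, on geometries optimised at B3LYP-D3(BJ)/def2-SVP. This step's barrier reads 96.3 kcal/mol at M06-2X/def2-TZVP and 95.4 kcal/mol at ωB97M-V/def2-TZVP, a move by -0.9 kcal/mol. Among the 413 steps of its class computed alike the median move is +0.6 kcal/mol; between -0.9 kcal/mol and +1.7 kcal/mol lie eight of ten: this step lies at the lower edge of that span. For a next step of this class computed alike: add the class's median to the barrier at M06-2X/def2-TZVP and allow for 1.5 kcal/mol: in eight of ten or more of these steps the sum lay that near the barrier at ωB97M-V/def2-TZVP. On this step itself 96.3 kcal/mol with the median added gives 96.9 kcal/mol, 1.5 kcal/mol from the 95.4 kcal/mol at ωB97M-V/def2-TZVP: within that allowance; without the median added the miss is 0.9 kcal/mol; this step is one of the 413 steps counted.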